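What the forecaster could see was the pair of drawn structures, the list of bonds that change, and the method to be used; what it could not see was any length, bond order or energy. The reaction is `[H]/N=[C:1](/C)[O:2][C:5](=C)[O:6]C>>[H]/N=[C:1](/C)[O:6]C.C=[C:5]=[O:2]`. In the reactant `[H]/N=[C:1](/C)[O:2][C:5](=C)[O:6]C`, C1 bears an imino nitrogen, a methyl group and O2. O2 is bonded in turn to C5, and C5 carries a methylene group and the methoxy oxygen O6. On the product side stand two molecules, `[H]/N=[C:1](/C)[O:6]C` and `C=[C:5]=[O:2]`. Setting the two sides next to each other, C1-O6 forms, C1-O2 breaks and C5-O6 breaks, while C5-O2 rises to a double bond. The reacting atoms C1, O2, C5 and O6 make a ring of four atoms at the transition state.

The forecaster reasoned that moving an alkoxy group within so small a ring is intrinsically costly and poorly stabilised. It reasoned further that the substituents would soften this. In the forecaster's view C1 should accept a lone pair of O6 readily, and the imino nitrogen could take up charge as O6 comes near. The forecaster thought that the ketene among the products is a high-energy species, and it expected this to keep the barrier near the upper limit of what it allowed for a polar shift of this kind. For the geometry, the forecaster expected both breaking bonds to be stretched at the saddle point. It guessed that C1-O2 would be stretched somewhat more than C5-O6, since ketene formation should draw O2 toward C5. As to the look of the saddle point, the forecaster pictured a central transition state.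

The energies are electronic energies at B3LYP-D3/TZVP in the gas phase, each side as the set optimised it, each molecule on its own: the energies and the saddle point come from the RGD1 data set, which assigned the saddle point to this reaction with a trained classifier and reports no path followed from it at a DFT level. Ours are the bond orders (Wiberg, IAO basis) and the IAO charges, at B3LYP-D3(BJ)/def2-SVP on the set's geometries.

The geometry of the four-membered ring comes before the energies. For the bond between the imidate carbon and its original oxygen, the optimised saddle point has a C1-O2 distance of 2.13 Å at the transition state; the forecast of 1.95 Å for C1-O2 came out 0.18 Å too short. The other breaking bond, from C5 to the methoxy oxygen, shows a C5-O6 distance of 1.52 Å. On this length, the forecast of 1.85 Å for C5-O6 came out 0.33 Å too long. The two breaking bonds can be set side by side directly: C5-O6 at the transition state, 1.52 Å, is shorter than C1-O2, 2.13 Å. The forming contact completes the ring with a C1-O6 distance of 1.82 Å at the transition state.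

The bond orders describe the same single picture in another currency. In Wiberg terms, the bond order of C1-O2 at the transition state, 0.21, is smaller than that of C5-O6, 0.74, and the ketene carbonyl in the making carries a bond order of 1.43 for C5-O2 at the transition state. Expressed as shares of each bond's change between reactant and product, C1-O2 has made 79% of its change in bond order, and C5-O6 has made 29% of its change in bond order. For the forming bond, C1-O6 has made 41% of its change in bond order. These shares compare numbers at one structure and say nothing on what happens in time. Two comparisons are given by the calculation: at the transition state, C1-O2 is further along than C1-O6, and C1-O2 is further along than C5-O6 at the transition state. The spread among the three bonds is condensed into a synchronicity of 0.71 at the transition state. Averaged, the three forming and breaking bonds have made 50% of their change in bond order on average at the transition state. Regarding the position of the saddle point, the blind forecast that the transition state would be central holds: the transition state is central.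

The energies remain. Between reactant and the two products the data set has a reaction energy of 5.2 kcal/mol. Taken in the other direction, the addition of the methyl imidate to ketene faces a 41.5 kcal/mol reverse barrier above the separate products. For the forward fragmentation the computed saddle point corresponds to a barrier of 46.6 kcal/mol above the reactant; the blind forecast of 36.0 kcal/mol for the barrier came out 10.6 kcal/mol too low.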